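`C[C@H:8]1[CH:3]=[C:9]([N+](=O)[O-])[O:2]1`

A nitro group on C9 and a methyl group on C8 are what stand out in `C[C@H:8]1[CH:3]=[C:9]([N+](=O)[O-])[O:2]1>>C/[CH:8]=[CH:3]/[C:9]([N+](=O)[O-])=[O:2]`. The step drawn here, read from left to right, is a four-electron ring opening of a 2H-oxete. The reactant `C[C@H:8]1[CH:3]=[C:9]([N+](=O)[O-])[O:2]1` is a four-membered ring holding one oxygen and three carbons. C8 is a stereocentre, with one hydrogen beside its methyl group, and it is bonded to O2 and C3. C3 carries one hydrogen and is double-bonded to C9, and O2 bridges C9 and C8. The product `C/[CH:8]=[CH:3]/[C:9](=[O:2])[N+](=O)[O-]` is an open chain with a carbonyl group at C9, whose oxygen is O2. O2-C8 breaks, and no pair of atoms that were apart becomes bonded. C3-C8 rises to a double bond, drawn trans, with the methyl group and C9 on opposite sides. C9-C3 drops to a single bond. O2-C9 rises to a double bond. C8 is no longer a stereocentre. Only the level of the energy changes: the geometries are those of B3LYP-D3(BJ)/def2-SVP; the energies are electronic, in the gas phase; by reaction energy is meant the difference between the reactant and the product, each at its lowest located minimum. This step's reaction energy is -34.7 kcal/mol at B3LYP-D3(BJ)/def2-SVP and -30.5 kcal/mol at ωB97M-V/def2-TZVP; that is a shift of +4.2 kcal/mol. Over 319 counted steps of this class, the shift has a median of +4.3 kcal/mol, eight of ten from +2.6 kcal/mol to +5.8 kcal/mol; among those counted, this step lies inside that span. For a further step in this class, the estimate of the reaction energy at ωB97M-V/def2-TZVP is the value at B3LYP-D3(BJ)/def2-SVP plus 4.3 kcal/mol, allowing 1.7 kcal/mol, as far as that span reaches from the median; what the margin covers is the shift's spread among the counted steps, not the error of either level. On this step: -34.7 kcal/mol plus 4.3 kcal/mol gives -30.4 kcal/mol; the calculation at ωB97M-V/def2-TZVP has -30.5 kcal/mol; 0.1 kcal/mol apart, inside the margin.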